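`C/[N:8]=[CH:6]/[CH:5]=[CH:3]\[O:1][C:9](=O)c1ccc([N+](=O)[O-])cc1`

N8-C9 has to form and O1-C9 has to break in `C/[N:8]=[CH:6]/[CH:5]=[CH:3]\[O:1][C:9](=O)c1ccc([N+](=O)[O-])cc1>>C[N:8](/[CH:6]=[CH:5]\[CH:3]=[O:1])[C:9](=O)c1ccc([N+](=O)[O-])cc1`. The step drawn here, read from left to right, is a 1,5-shift of an acyl group from oxygen to nitrogen.

C9 is the carbonyl carbon of the nitrobenzoyl group, and N8 carries a methyl group. The chain from O1 to N8 runs through C3, C5 and C6. In the drawn product, N8-C6 drops to a single bond, C6-C5 rises to a double bond, C5-C3 drops to a single bond and C3-O1 rises to a double bond. The saddle point and the minima on both sides were optimised at B3LYP-D3(BJ)/def2-SVP in gas phase; every other level here is a single point on those structures.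

How high is the barrier at the level of these structures, and where does the product lie against the reactant? What follows is electronic energy at B3LYP-D3(BJ)/def2-SVP in the gas phase wherever nothing else is named, with each barrier counted from the reactant at its lowest located minimum. The calculation gives an 11.0 kcal/mol barrier in electronic energy above the reactant at its lowest located minimum at B3LYP-D3(BJ)/def2-SVP in the gas phase. For the two ends of the step, it finds a reaction energy in electronic energy between the separate, relaxed molecules of the two sides at B3LYP-D3(BJ)/def2-SVP in the gas phase that comes to -6.3 kcal/mol.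

What do the same structures give with the dispersion term left out? The saddle point then carries a 15.6 kcal/mol barrier in electronic energy above the reactant at its lowest located minimum at B3LYP/def2-SVP//B3LYP-D3(BJ)/def2-SVP in the gas phase. The two ends show a reaction energy in electronic energy between the separate, relaxed molecules of the two sides at B3LYP/def2-SVP//B3LYP-D3(BJ)/def2-SVP in the gas phase that comes to -2.4 kcal/mol. At B3LYP-D3(BJ)/def2-SVP, in electronic energy, the D3(BJ) dispersion term lowers the barrier, counted from the reactant at its lowest located minimum, by 4.6 kcal/mol.

What does PBE0-D3(BJ)/def2-SVP give on these structures? This single point yields a 9.3 kcal/mol barrier in electronic energy above the reactant at its lowest located minimum at PBE0-D3(BJ)/def2-SVP//B3LYP-D3(BJ)/def2-SVP in the gas phase. Going from B3LYP-D3(BJ)/def2-SVP to PBE0-D3(BJ)/def2-SVP//B3LYP-D3(BJ)/def2-SVP, in electronic energy in the gas phase, lowers the barrier, counted from the reactant at its lowest located minimum, by 1.7 kcal/mol. Beside it stands a reaction energy in electronic energy between the separate, relaxed molecules of the two sides at PBE0-D3(BJ)/def2-SVP//B3LYP-D3(BJ)/def2-SVP in the gas phase that comes to -6.8 kcal/mol.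

Two levels remain, and they share a basis set that differs from the one used for the structures. What does each give? The first of them comes to a 12.4 kcal/mol barrier in electronic energy above the reactant at its lowest located minimum at M06-2X/6-311+G(d,p)//B3LYP-D3(BJ)/def2-SVP in the gas phase. Going from B3LYP-D3(BJ)/def2-SVP to M06-2X/6-311+G(d,p)//B3LYP-D3(BJ)/def2-SVP, in electronic energy in the gas phase, raises the barrier, counted from the reactant at its lowest located minimum, by 1.4 kcal/mol. Across the step, the calculation has a reaction energy in electronic energy between the separate, relaxed molecules of the two sides at M06-2X/6-311+G(d,p)//B3LYP-D3(BJ)/def2-SVP in the gas phase that comes to -4.0 kcal/mol.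

The second of them gives a 12.1 kcal/mol barrier in electronic energy above the reactant at its lowest located minimum at ωB97X-D/6-311+G(d,p)//B3LYP-D3(BJ)/def2-SVP in the gas phase. For the step as a whole, the same single point yields a reaction energy in electronic energy between the separate, relaxed molecules of the two sides at ωB97X-D/6-311+G(d,p)//B3LYP-D3(BJ)/def2-SVP in the gas phase that comes to -6.4 kcal/mol.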